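At the reactant end of the path stand two molecules, and the whole step is drawn as `[CH:6]#[N+:5][O-:8].COc1ccc(C[C:2]#[CH:9])cc1>>COc1ccc(C[c:2]2[cH:6][n:5][o:8][cH:9]2)cc1`.

As drawn, from left to right, this step is a 1,3-dipolar cycloaddition of a nitrile oxide to an alkyne.

The nitrile oxide `[CH:6]#[N+:5][O-:8]` is a chain of three heavy atoms. C6 carries one hydrogen and is joined by a triple bond to N5; N5, with a formal positive charge, is joined by a single bond to O8, which bears a formal negative charge. The alkyne `COc1ccc(C[C:2]#[CH:9])cc1` has its triple bond between C2 and C9. C9 is the terminal carbon and carries a hydrogen. C2 carries the methylene group that links the triple bond to a benzene ring, and that ring bears a methoxy group para to the methylene group.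

In the drawn product `COc1ccc(C[c:2]2[cH:6][n:5][o:8][cH:9]2)cc1` a ring of five atoms has appeared, read round as C2, C6, N5, O8, C9, with C9 joined back to C2. The methylene group stays on C2, the hydrogens stay on C6 and C9, and the benzene ring with its methoxy group is drawn alike on both sides.

Two bonds form, C6-C2 and O8-C9, and each joins one end of the nitrile oxide to one end of the alkyne. C6 meets C2, the carbon with the methylene group, and O8 meets C9, the carbon with the hydrogen. The bonds C6-N5 and C2-C9, triple on the left of the drawing, are ring bonds on the right, and N5-O8 is a ring bond there too.

Now the path itself. What follows is electronic energy at B3LYP-D3(BJ)/def2-SVP in the gas phase wherever nothing else is named, with each barrier counted from the complex of the two partners. By bond order is meant the Wiberg bond order in the IAO basis. The path runs in one stage.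

The atoms to watch are the pairs that the new bonds join. For C6 with C2 and O8 with C9, at 3% of the stretch of the path in which the bonds change the electronic energy at B3LYP-D3(BJ)/def2-SVP in the gas phase is 13.5 kcal/mol above the complex of the two partners, with C6-C2 at 2.49 Å (bond order 0.08), O8-C9 at 2.53 Å (0.07).

Where does the transition state lie? The transition state lies at 23% of the stretch of the path in which the bonds change.

How high does it stand? The calculation gives a barrier of 18.4 kcal/mol in electronic energy above the complex of the two partners at B3LYP-D3(BJ)/def2-SVP in the gas phase, and beside it stands a barrier of 21.5 kcal/mol in electronic energy above the complex of the two partners at ωB97M-V/def2-TZVP//B3LYP-D3(BJ)/def2-SVP in the gas phase.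

How far have the two forming bonds come at the transition state? The two forming bonds have made 20% of their change in bond order at the transition state, on average: by that measure (under 40% early, over 60% late) it is early; where it lies on the way, in per cent of the stretch, is another measure.

For C6-C2 and O8-C9 once again, at 24% of the stretch of the path in which the bonds change the electronic energy at B3LYP-D3(BJ)/def2-SVP in the gas phase is 18.5 kcal/mol above the complex of the two partners, with C6-C2 at 2.17 Å (bond order 0.30), O8-C9 at 2.36 Å (0.22).

The point at 24% of that stretch is not the path's end: its energy stands 92.6 kcal/mol above the minimum at the product end of the path.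

The step comes out with a reaction energy of -74.1 kcal/mol in electronic energy between the minima at the two ends of the path at B3LYP-D3(BJ)/def2-SVP in the gas phase.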